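The bonds that have to be made here, and those that give up bond order, are named by the atom labels of the reaction as drawn: `COC[N:2]=[N+:6]=[N-:8].CC[C:7](C)=[CH2:4]>>CC[C@:7]1(C)[N:2](COC)[N:6]=[N:8][CH2:4]1`. The step drawn here, read from left to right, is a 1,3-dipolar cycloaddition of an azide to an alkene.

The azide, `COC[N:2]=[N+:6]=[N-:8]`, is methoxymethyl azide, a chain of three nitrogen atoms, N2, N6 and N8. N2 carries the methoxymethyl group, N6 bears a formal positive charge and N8 a formal negative charge, and the two links of the chain are both drawn as double bonds. The alkene, `CC[C:7](C)=[CH2:4]`, is a branched terminal alkene. Its double bond joins C7 and C4; C7 carries a methyl and an ethyl group, and C4 is a methylene end with two hydrogens.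

Two bonds form, N2-C7 and N8-C4. Each joins an end of the azide chain to a carbon of the alkene: the nitrogen that carries the methoxymethyl group bonds to the carbon that carries the methyl and ethyl groups, and the terminal nitrogen N8 bonds to the methylene end. N2-N6 drops to a single bond. C7-C4 drops to a single bond as well. N6 and N8 are joined by a double bond on both sides of the arrow as drawn.

New in the product, `CC[C@:7]1(C)[N:2](COC)[N:6]=[N:8][CH2:4]1`, is a five-membered ring of three adjacent nitrogen atoms and two carbons. C7 now bears four different groups, methyl, ethyl, N2 and C4, and is drawn as a stereocentre of one configuration. N2 bears the methoxymethyl group, C7 and N6, all through single bonds. The product is drawn with no formal charges.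

Both barriers are electronic energies in the gas phase, counted from the separated molecules, on geometries from B3LYP-D3(BJ)/def2-SVP. Between M06-2X/def2-TZVP and ωB97M-V/def2-TZVP this step's barrier moves by -2.8 kcal/mol: from 23.6 kcal/mol to 20.8 kcal/mol. Over 443 steps of the class, computed alike, that change has a median of -2.4 kcal/mol; its middle eight tenths run from -2.7 kcal/mol to -1.9 kcal/mol: this step lies under the lower end of that span. Add the class's median to a barrier at M06-2X/def2-TZVP: in eight of ten or more of these steps the sum lay within 0.5 kcal/mol of the barrier at ωB97M-V/def2-TZVP; on a next step of the class allow for as much. For this step the sum is 21.2 kcal/mol and the barrier at ωB97M-V/def2-TZVP 20.8 kcal/mol: 0.4 kcal/mol apart, within the allowance.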